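Bonds to make and break in `Clc1ccc([C:4]#[CH:8])cc1.C[BH:2]C>>C[B:2](C)[C:4](c1ccc(Cl)cc1)=[CH2:8]`: C4-B2 forms, C8-H2 forms, B2-H2 breaks. Reading the left side, C4 carries the benzene ring with its chlorine and is triple-bonded to C8, and C8 carries one hydrogen. B2 holds two methyl groups and H2. On the right, B2 sits on C4, the former H2 sits on C8, and C8 has become a methylene end, with C4-C8 drawn as a double bond. The chlorine and the two methyl groups stay where they were drawn.

The step drawn here, read from left to right, is a hydroboration of an alkyne by a free monomeric borane, boron and hydrogen adding to one side over four centres.

The level is B3LYP-D3(BJ)/def2-SVP in the gas phase, the energies are given in electronic energy and a barrier is counted from the separated molecules, unless something else is named. The saddle point and the minima on both sides were optimised at B3LYP-D3(BJ)/def2-SVP, and every other level in these notes is a single point on those structures. Questions to keep open: how high is this saddle point at each level, how much energy does the whole step release at each level, and how many kcal/mol separate each barrier from the one at the geometry's own level?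

Barriers come up for answer now, beginning with the geometry's own level. There the step has a barrier of 2.4 kcal/mol at B3LYP-D3(BJ)/def2-SVP in the gas phase, in electronic energy, above the separated molecules. Next on my list, the step has a barrier of 1.5 kcal/mol at M06-2X/6-31G(d)//B3LYP-D3(BJ)/def2-SVP in the gas phase, in electronic energy, above the separated molecules. Taking the complex as the start, the same saddle point has a barrier of 7.7 kcal/mol at M06-2X/6-31G(d)//B3LYP-D3(BJ)/def2-SVP in the gas phase, in electronic energy, above the complex of the two partners. The depth of the complex is no sharp number here: in a double-zeta basis close partners borrow each other's basis functions, and that lowers both the complex and the transition state by a few kcal/mol against the separated molecules. One level is left to note down. Here the step has a barrier of 4.0 kcal/mol at ωB97X-D/def2-TZVP//B3LYP-D3(BJ)/def2-SVP in the gas phase, in electronic energy, above the separated molecules.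

Now the energy of the whole step, left side against right side, in the same order of levels. The geometry's own level comes with a -50.8 kcal/mol reaction energy at B3LYP-D3(BJ)/def2-SVP in the gas phase, in electronic energy, between the separate, relaxed molecules of the two sides. The second entry is a -50.1 kcal/mol reaction energy at M06-2X/6-31G(d)//B3LYP-D3(BJ)/def2-SVP in the gas phase, in electronic energy, between the separate, relaxed molecules of the two sides. The third entry is a -49.2 kcal/mol reaction energy at ωB97X-D/def2-TZVP//B3LYP-D3(BJ)/def2-SVP in the gas phase, in electronic energy, between the separate, relaxed molecules of the two sides.

Last question for these notes: what does each single-point level do to the barrier against the geometry's own level? Again in the same order, starting with the second level of the list. For that one, in electronic energy in the gas phase, the change from B3LYP-D3(BJ)/def2-SVP to M06-2X/6-31G(d)//B3LYP-D3(BJ)/def2-SVP moves the barrier, counted from the separated molecules, by 0.9 kcal/mol: the two values count as about the same. For the remaining one, in electronic energy in the gas phase, the change from B3LYP-D3(BJ)/def2-SVP to ωB97X-D/def2-TZVP//B3LYP-D3(BJ)/def2-SVP raises the barrier, counted from the separated molecules, by 1.6 kcal/mol.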